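The task is to follow the reaction `CC(=O)/[CH:3]=[N+:2](\C)[CH2-:5].C[C:6](CO)=[CH2:8]>>CC(=O)[C@H:3]1[N:2](C)[CH2:5][CH2:8][C@:6]1(C)CO` from the reactant end to the product end, to place its transition state on the path and to state how high it stands.

Read the two partners as drawn. In `CC(=O)/[CH:3]=[N+:2](\C)[CH2-:5]`, C3 carries the acetyl group and one hydrogen and stands doubly bonded to N2. N2 bears the formal positive charge, a methyl group and C5. C5 is a methylene end with the formal negative charge. In `C[C:6](CO)=[CH2:8]`, C6 carries a methyl group and a hydroxymethyl group and stands doubly bonded to C8, a methylene end. As drawn, from left to right, this step is a 1,3-dipolar cycloaddition of an azomethine ylide to an alkene.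

Two bonds form: C3-C6 joins the carbon bearing the acetyl group to the carbon bearing the methyl and hydroxymethyl groups, and C5-C8 joins the two methylene ends. C6-C8 drops to a single bond, and so does N2-C3. Both formal charges are gone in the product `CC(=O)[C@H:3]1[N:2](C)[CH2:5][CH2:8][C@:6]1(C)CO`, which holds a five-membered ring of four carbons and one nitrogen. In that ring, C3 keeps the acetyl group, N2 keeps its methyl group, and C6 is a quaternary carbon with the methyl and hydroxymethyl groups.

The setting, unless another is named: electronic energy, B3LYP-D3(BJ)/def2-SVP, the gas phase, with a barrier measured from the complex of the two partners. By bond order is meant the Wiberg bond order in the IAO basis, by charge the IAO charge. The atoms to watch are C3 and C6, and C5 and C8. In the calculation, 2% into the stretch of the path in which the bonds change, the electronic energy at B3LYP-D3(BJ)/def2-SVP in the gas phase stands at 3.2 kcal/mol above the complex of the two partners; C3-C6 is 2.91 Å long (bond order 0.04), C5-C8 is 2.77 Å long (0.06).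

Where does the transition state lie? The transition state is reached at 40% of the stretch of the path in which the bonds change. What do C3-C6 and C5-C8 measure at that point? 40% into the stretch of the path in which the bonds change, the electronic energy at B3LYP-D3(BJ)/def2-SVP in the gas phase stands at 9.1 kcal/mol above the complex of the two partners; C3-C6 is 2.55 Å long (bond order 0.22), C5-C8 is 2.21 Å long (0.37).

How high is the transition state? The climb comes out as a 9.1 kcal/mol barrier in electronic energy above the complex of the two partners at B3LYP-D3(BJ)/def2-SVP in the gas phase. Beside it stands an 11.9 kcal/mol barrier in electronic energy above the complex of the two partners at ωB97M-V/def2-TZVP//B3LYP-D3(BJ)/def2-SVP in the gas phase.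

How far have the two forming bonds come at the transition state? At the transition state the two forming bonds stand, on average, at 31% of their change in bond order; under 40% counts as early and over 60% as late, so it is early; the per cent of the stretch measures something else, the place on the way. Along the path the bonds change in one stage. The transition state is endo, with the methyl group as the reference group on the alkene, and s-cis at the carbonyl group on C3.

What do C3-C6 and C5-C8 show further along the path? 74% into the stretch of the path in which the bonds change, the electronic energy at B3LYP-D3(BJ)/def2-SVP in the gas phase stands at 9.3 kcal/mol below the complex of the two partners; C3-C6 is 2.20 Å long (bond order 0.57), C5-C8 is 1.69 Å long (0.89).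

From the point at 74% of that stretch the energy has 26.0 kcal/mol yet to fall to the minimum at the product end of the path. The step has a reaction energy of -35.3 kcal/mol in electronic energy between the minima at the two ends of the path at B3LYP-D3(BJ)/def2-SVP in the gas phase. With the geometries unchanged, a better level, ωB97M-V/def2-TZVP, gives this step a reaction energy of -44.2 kcal/mol.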